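Question: what does the barrier of the step `C[C:6](=[CH2:4])[CH:5]=[O:9].CN(C)[CH:3]=[CH2:2]>>CN(C)[C@@H:3]1[O:9][CH:5]=[C:6](C)[CH2:4][CH2:2]1` amount to, and which numbers can stand for it?

Two bonds have to be made: C4-C2 forms and O9-C3 forms. None has to break outright. C5-O9 drops to a single bond, C2-C3 drops to a single bond and C4-C6 drops to a single bond, while C6-C5 rises to a double bond. As drawn, from left to right, this step is a hetero-Diels-Alder reaction of a heterodiene with an alkene. In the heterodiene, C4 is the methylene end, O9 is the oxygen and C6 carries the methyl group. In the alkene, C2 is the methylene end and C3 carries the dimethylamino group. The product is a ring of six atoms: O9, C5, C6, C4, C2 and C3. The saddle point in question is the exo one, with the dimethylamino group as reference.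

How high does this saddle point stand above the two separated molecules? How does that figure move from one kind of energy to the next, and how does it move when the same geometries are taken to other levels?

To fix the terms, here the level is ωB97M-V/def2-TZVP//B3LYP-D3(BJ)/def2-SVP in the gas phase, energies are told in electronic energy and a barrier is measured from the separated molecules, save where something else is named. On that footing the saddle point carries a barrier of 18.1 kcal/mol at ωB97M-V/def2-TZVP//B3LYP-D3(BJ)/def2-SVP in the gas phase, in electronic energy, above the separated molecules.

Zero-point energy is the vibrational energy that a molecule keeps even in its vibrational ground state. With this term, the step has a barrier of 19.6 kcal/mol at ωB97M-V/def2-TZVP//B3LYP-D3(BJ)/def2-SVP in the gas phase, in electronic energy with zero-point energy, above the separated molecules. Enthalpy is the next kind, and there the step has a barrier of 19.2 kcal/mol at ωB97M-V/def2-TZVP//B3LYP-D3(BJ)/def2-SVP in the gas phase, in enthalpy, above the separated molecules. Free energy comes next, and the calculation finds a barrier of 31.3 kcal/mol at ωB97M-V/def2-TZVP//B3LYP-D3(BJ)/def2-SVP in the gas phase, in free energy (harmonic, 1 atm), above the separated molecules. A different treatment of the low modes leads to a barrier of 32.2 kcal/mol at ωB97M-V/def2-TZVP//B3LYP-D3(BJ)/def2-SVP in the gas phase, in free energy (low modes after Grimme, 1 atm), above the separated molecules. The standard state is the last term to vary, and the harmonic free energy then comes to a barrier of 29.4 kcal/mol at ωB97M-V/def2-TZVP//B3LYP-D3(BJ)/def2-SVP in the gas phase, in free energy (harmonic, 1 M), above the separated molecules. With the low modes after Grimme, the same standard state leads to a barrier of 30.4 kcal/mol at ωB97M-V/def2-TZVP//B3LYP-D3(BJ)/def2-SVP in the gas phase, in free energy (low modes after Grimme, 1 M), above the separated molecules.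

Now the kind of energy stays fixed and the method varies. With the saddle point and the minima on both sides kept as optimised at B3LYP-D3(BJ)/def2-SVP, the barrier in electronic energy above the separated molecules in the gas phase comes to 10.3 kcal/mol at B3LYP-D3(BJ)/def2-SVP, 13.7 kcal/mol at M06-2X/6-31G(d), 16.9 kcal/mol at M06-2X/def2-TZVP and 18.1 kcal/mol at ωB97M-V/def2-TZVP. Taken singly, set against B3LYP-D3(BJ)/def2-SVP, M06-2X/6-31G(d)//B3LYP-D3(BJ)/def2-SVP raises the barrier, counted from the separated molecules, by 3.4 kcal/mol; both barriers are in electronic energy in the gas phase. In the same comparison, set against B3LYP-D3(BJ)/def2-SVP, M06-2X/def2-TZVP//B3LYP-D3(BJ)/def2-SVP raises the barrier, counted from the separated molecules, by 6.6 kcal/mol; both barriers are in electronic energy in the gas phase.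

Where does the step lead? The step shows a -23.5 kcal/mol reaction energy at B3LYP-D3(BJ)/def2-SVP in the gas phase, in electronic energy, between the minima at the two ends of the path. It also shows a -25.7 kcal/mol reaction energy at ωB97M-V/def2-TZVP//B3LYP-D3(BJ)/def2-SVP in the gas phase, in electronic energy, between the minima at the two ends of the path.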